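Start with what sits at the reacting atoms in `FC(F)(F)[C:7]#[N+:8][O-:4].C/[N:1]=[CH:2]/CC(F)(F)F>>C[N:1]1[C:7](C(F)(F)F)=[N:8][O:4][C@H:2]1CC(F)(F)F`. On the left you have two molecules, so take them one at a time. In the first, `[O-:4][N+:8]#[C:7]C(F)(F)F`, what does C7 carry? It carries a trifluoromethyl group, bonded directly, and a triple bond to N8. N8 bears a formal positive charge, and O4, bonded to N8, bears a formal negative charge. Now the partner, `C/[N:1]=[CH:2]/CC(F)(F)F`. What sits on its double bond, N1-C2? N1 carries a methyl group. C2 carries one hydrogen and a methylene group, and that methylene group bears a trifluoromethyl group.

The step drawn here, read from left to right, is a 1,3-dipolar cycloaddition of a nitrile oxide to an imine.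

Which atoms have to meet? Look at the two ends of each molecule's reacting part. C7 of the nitrile oxide pairs with N1 of the imine, and C7-N1 is a new bond. O4 pairs with C2, and O4-C2 is the second new bond. So two bonds form, and none breaks. What happens to the multiple bonds? C7-N8 goes from a triple bond to a double bond, and N1-C2 drops to a single bond. At the saddle point the reacting atoms form a ring of five atoms.

And what is new in the product, `C[N:1]1[C:7](C(F)(F)F)=[N:8][O:4][C@H:2]1CC(F)(F)F`? It has a ring made up of N1, C7, N8, O4 and C2, and it has no formal charges. N1 now bears its methyl group between C7 and C2. C7 keeps its trifluoromethyl group beside the double bond to N8. C2, a stereocentre as drawn, bears O4, N1, its hydrogen and the methylene group.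

Both barriers count from the separated molecules, at B3LYP-D3(BJ)/def2-SVP in the gas phase, with geometries and harmonic frequencies of that level; in this class two molecules meet at the saddle point. Zero-point energy is what a molecule's vibrations keep at absolute zero; a barrier takes in its change from starting point to saddle point. A correction of +0.6 kcal/mol leads from 3.1 kcal/mol in electronic energy to 3.7 kcal/mol with zero-point energy. 57 reactions counted for the class: a median correction of +0.8 kcal/mol, four in five between +0.5 kcal/mol and +1.4 kcal/mol. A margin of 0.6 kcal/mol around the electronic barrier plus 0.8 kcal/mol took in at least four in five of these reactions: keep it for a further reaction. Here: 3.1 kcal/mol plus 0.8 kcal/mol makes 3.9 kcal/mol, against 3.7 kcal/mol computed: 0.2 kcal/mol apart, inside the margin.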